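`C[n:8]1[n:5][n:9][c:3](-c2ccc(-c3ccc(Br)cc3)o2)[n:4]1`

Study note on this tetrazole step. The ring is five-membered, with four nitrogens and one carbon. It runs N8, N5, N9, C3, N4 and back to N8. A methyl group sits on N8, and C3 carries a furan ring whose far side holds a bromophenyl group. N5 and N9 bear no substituent, and N4 sits between N8 and C3.

The step as drawn: `C[n:8]1[n:5][n:9][c:3](-c2ccc(-c3ccc(Br)cc3)o2)[n:4]1>>C[N-:8][N+:4]#[C:3]c1ccc(-c2ccc(Br)cc2)o1.[N:5]#[N:9]`.

As drawn, from left to right, this step is a loss of dinitrogen from a 2,5-disubstituted tetrazole to a nitrile imine.

Two bonds break, C3-N9 and N8-N5. N5 and N9 leave as dinitrogen. N8, N4 and C3 stay joined in the product, drawn with a triple bond between N4 and C3 and a negative charge on N8.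

The forecaster reasoned that the barrier would come from losing the ring's delocalized stabilisation while the new nitrogen-nitrogen triple bond was still incomplete. It reasoned that the furan on C3 and the methyl on N8 would ease the barrier only a little. The forecaster judged the nitrile imine to be a reactive, high-energy dipole. The forecaster thought that breaking the ring would be costly and that dinitrogen would repay only part of that cost. The step should therefore be uphill in electronic energy.

One convention for all of this: what follows is electronic energy at ωB97M-V/def2-TZVP on geometries from B3LYP-D3(BJ)/def2-SVP in the gas phase wherever nothing else is named, with each barrier counted from the reactant at its lowest located minimum. Starting from the bare electronic energy, the calculation gives a 51.6 kcal/mol barrier in electronic energy above the reactant at its lowest located minimum at ωB97M-V/def2-TZVP//B3LYP-D3(BJ)/def2-SVP in the gas phase. On the height of the climb, the blind forecast of 42.0 kcal/mol for the barrier in electronic energy above the reactant at its lowest located minimum at ωB97M-V/def2-TZVP//B3LYP-D3(BJ)/def2-SVP in the gas phase lies 9.6 kcal/mol under the calculated value.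

Zero-point energy is the first correction, and the step then shows a 47.8 kcal/mol barrier in electronic energy with zero-point energy above the reactant at its lowest located minimum at ωB97M-V/def2-TZVP//B3LYP-D3(BJ)/def2-SVP in the gas phase. Enthalpy comes next, with a 48.5 kcal/mol barrier in enthalpy above the reactant at its lowest located minimum at ωB97M-V/def2-TZVP//B3LYP-D3(BJ)/def2-SVP in the gas phase.

The free energy of activation is the difference in free energy between the saddle point and the starting minimum, with enthalpy and entropy terms both counted.

For this step the climb comes out as a 46.9 kcal/mol barrier in free energy (harmonic, 1 atm) above the reactant at its lowest located minimum at ωB97M-V/def2-TZVP//B3LYP-D3(BJ)/def2-SVP in the gas phase. Going from electronic energy to free energy (harmonic, 1 atm) at B3LYP-D3(BJ)/def2-SVP in the gas phase lowers the barrier, counted from the reactant at its lowest located minimum, by 4.7 kcal/mol. The low-mode treatment yields a 47.1 kcal/mol barrier in free energy (low modes after Grimme, 1 atm) above the reactant at its lowest located minimum at ωB97M-V/def2-TZVP//B3LYP-D3(BJ)/def2-SVP in the gas phase. The standard state is the final switch, with a 46.9 kcal/mol barrier in free energy (harmonic, 1 M) above the reactant at its lowest located minimum at ωB97M-V/def2-TZVP//B3LYP-D3(BJ)/def2-SVP in the gas phase for the harmonic case. The low-mode case has a 47.1 kcal/mol barrier in free energy (low modes after Grimme, 1 M) above the reactant at its lowest located minimum at ωB97M-V/def2-TZVP//B3LYP-D3(BJ)/def2-SVP in the gas phase.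

Now to where the step leads. The step shows a reaction energy of 21.7 kcal/mol in electronic energy between the minima at the two ends of the path at B3LYP-D3(BJ)/def2-SVP in the gas phase. The calculation also has a reaction energy of 23.8 kcal/mol in electronic energy between the minima at the two ends of the path at ωB97M-V/def2-TZVP//B3LYP-D3(BJ)/def2-SVP in the gas phase. The step ends on a reaction energy of 25.2 kcal/mol in electronic energy between the separate, relaxed molecules of the two sides at ωB97M-V/def2-TZVP//B3LYP-D3(BJ)/def2-SVP in the gas phase. The blind forecast of 18.0 kcal/mol for the reaction energy in electronic energy between the separate, relaxed molecules of the two sides at ωB97M-V/def2-TZVP//B3LYP-D3(BJ)/def2-SVP in the gas phase lies 7.2 kcal/mol under the calculated value.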